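How high is the barrier of this step, and how long are the two new bonds at its transition state: `C=C(C)[C@@H]1CC2[C@@H](O)C=C[C@@H](O)C=2C[C@@]1([CH:5]=[CH2:2])C.C1CCCC([C:6]#[N+:3][O-:7])C1>>O[C@@H]1C=C[C@@H](C2=C1C[C@@]([C@@H](C2)C(=C)C)([C@H:5]1[CH2:2][C:6](=[N:3][O:7]1)C1CCCCC1)C)O`?

The forecaster thought that the cyclohexyl nitrile oxide would add across the vinyl group of the substrate in a single step, with no intermediate. The forecaster had the structures, the changing bonds, the method and what was asked, and no number. It reasoned that the vinyl group was an unactivated alkene with no strong electronic push or pull. The forecaster reasoned that C5 would be a hindered site beside a quaternary ring carbon and that the terminal carbon C2 would be open. The forecaster expected attack of C6 on C2 to be favourable, while it expected oxygen closure at C5 to be slower because of the adjacent quaternary centre. The forecaster judged that C5-O7 would be the longer of the two contacts at the saddle point, stretched slightly by that neighbouring centre.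

On the energy, the forecaster reasoned that bending the linear dipole would cost a significant amount of energy. It expected an unactivated alkene to offer little orbital assistance. It also expected the attraction between the two partners to be partly lost on reaching the transition state, which would add further cost.

Now look at the drawn structures themselves. In the reactants, C5 and C2 are the two carbons of the vinyl group, and C6, N3 and O7 make up the nitrile oxide unit. The bonds C2-C6 and C5-O7 form. The product carries a five-membered ring holding one nitrogen and one oxygen.

Read left to right, the step is a cycloaddition of a nitrile oxide to a terminal alkene.

A neural network potential named OrbMol v2 provided both geometries and energies. The potential mimics ωB97M-V with def2-TZVPD. Energies and geometries both carry a correction from a small network taught on similar steps at the potential's target DFT level.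

Counting starts at the partners' complex, in gas-phase electronic energy.

Over the whole step there is a -43.7 kcal/mol reaction energy between the minima at either end. For the climb itself, the computation finds a 15.5 kcal/mol barrier. The blind forecast of 14.5 kcal/mol for the barrier proved 1.0 kcal/mol too low. Just one starting arrangement and conformer of the partners was followed.

Next, the bonds. For how far they have changed, the charges and the Wiberg bond orders were taken from GFN2-xTB. The two forming bonds show a bond order of 0.26 for C2-C6 at the saddle and a bond order of 0.17 for C5-O7. Among the bonds present in the reactants, the saddle point has a bond order of 1.69 for C2-C5, a bond order of 2.11 for C6-N3 and a bond order of 1.35 for N3-O7.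

Now the lengths you asked about. The new single bonds in the product appear as C2-C6 at 1.50 Å in the path's last minimum and C5-O7 at 1.46 Å at the path's end. Back at the saddle point, the optimised structure has a C2-C6 separation of 2.15 Å in the transition state. The forecast of 2.23 Å for C2-C6 came out 0.08 Å too long. On the oxygen side, the same structure has a C5-O7 distance of 2.36 Å in the transition state. The forecast of 2.42 Å for C5-O7 turned out 0.06 Å too long.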